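In `CCC(=O)[N-:2][N+:9](C)=[CH2:5].CO[CH:4]=[CH2:6]>>CCC(=O)[N:2]1[N:9](C)[CH2:5][CH2:6][C@H:4]1OC`, N2 carries a propanoyl group and a formal negative charge. Its neighbour N9 bears a methyl group and a formal positive charge, and N9 is double-bonded to the methylene carbon C5. In the second molecule, C4 carries a methoxy group and C6 is the methylene end.

As drawn, from left to right, this step is a 1,3-dipolar cycloaddition of an azomethine imine to an alkene.

As drawn, C5-C6 forms, N2-C4 forms, and a ring closes through N2, N9, C5, C6 and C4. C5-N9 drops to a single bond, and C6-C4 drops to a single bond.

How high is the saddle point of this step, in which kind of energy, and counted from where? What follows is electronic energy at ωB97M-V/def2-TZVP on geometries from B3LYP-D3(BJ)/def2-SVP in the gas phase, with each barrier counted from the separated molecules, wherever nothing else is named. On this convention the saddle point has a barrier that comes to 7.8 kcal/mol in electronic energy above the separated molecules at ωB97M-V/def2-TZVP//B3LYP-D3(BJ)/def2-SVP in the gas phase.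

What does the next kind of energy give? With zero-point energy included, the step shows a barrier that comes to 9.3 kcal/mol in electronic energy with zero-point energy above the separated molecules at ωB97M-V/def2-TZVP//B3LYP-D3(BJ)/def2-SVP in the gas phase. Enthalpy gives a barrier that comes to 8.7 kcal/mol in enthalpy above the separated molecules at ωB97M-V/def2-TZVP//B3LYP-D3(BJ)/def2-SVP in the gas phase.

And what of free energy? The free energy of activation is the difference in Gibbs energy between the transition state and the starting point, and it is the quantity that enters the rate constant in transition-state theory. The calculation arrives at a barrier that comes to 22.8 kcal/mol in free energy (harmonic, 1 atm) above the separated molecules at ωB97M-V/def2-TZVP//B3LYP-D3(BJ)/def2-SVP in the gas phase.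

Does the treatment of the low modes change this figure? Grimme's treatment yields a barrier that comes to 22.9 kcal/mol in free energy (low modes after Grimme, 1 atm) above the separated molecules at ωB97M-V/def2-TZVP//B3LYP-D3(BJ)/def2-SVP in the gas phase.

What does the standard state do? With the harmonic treatment, the changed standard state brings a barrier that comes to 21.0 kcal/mol in free energy (harmonic, 1 M) above the separated molecules at ωB97M-V/def2-TZVP//B3LYP-D3(BJ)/def2-SVP in the gas phase. Grimme's treatment at that standard state brings a barrier that comes to 21.0 kcal/mol in free energy (low modes after Grimme, 1 M) above the separated molecules at ωB97M-V/def2-TZVP//B3LYP-D3(BJ)/def2-SVP in the gas phase.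

From where else can the count start? The two molecules form a complex at the reactant end of the path, and this minimum is a starting point of its own. From that minimum the step has a barrier that comes to 12.9 kcal/mol in electronic energy above the complex of the two partners at ωB97M-V/def2-TZVP//B3LYP-D3(BJ)/def2-SVP in the gas phase. Free energy from the same minimum gives a barrier that comes to 16.6 kcal/mol in free energy (harmonic, 1 atm) above the complex of the two partners at ωB97M-V/def2-TZVP//B3LYP-D3(BJ)/def2-SVP in the gas phase.

How far apart do the two zeros lie? Counted from the complex of the two partners the barrier in electronic energy at B3LYP-D3(BJ)/def2-SVP in the gas phase is 7.2 kcal/mol higher than counted from the separated molecules. Keep basis-set superposition in mind: with a double-zeta basis, partners that sit close use each other's basis functions, so the complex and the saddle point both come out a few kcal/mol too low relative to the separated molecules.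

Where does the step lead? The ring closes with a reaction energy that comes to -37.0 kcal/mol in electronic energy between the minima at the two ends of the path at B3LYP-D3(BJ)/def2-SVP in the gas phase. The step ends with a reaction energy that comes to -42.1 kcal/mol in electronic energy between the minima at the two ends of the path at ωB97M-V/def2-TZVP//B3LYP-D3(BJ)/def2-SVP in the gas phase.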